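How high is the barrier to turning this molecule about its amide link? Here is the drawing. `[CH3:5][C@H:7](N)[C:2](=[O:8])[N:3]([C@@H:9]([C:1](O)=O)[C@H]1O[C@H]([C@H]([OH:4])[C@@H]1O)n1c([nH]c(cc1)=O)=[O:10])[CH3:6]` The moving part is C2-N3. Carbonyl carbon C2 sits between C7, which bears an amine and methyl C5, and N3, which bears methyl C6 and C9. The motion is a rotation about the carbon-nitrogen bond of a tertiary amide. C9 carries the acid carbon C1 and a five-membered sugar ring with a pyrimidine base on it. Hydrogen H4 belongs to the hydroxyl on the ring carbon beside the one holding the base, and O10 is a carbonyl oxygen of that base. Both geometries and energies rest on OrbMol v2, which is a neural network potential.

The forecaster worked from a note on the starting form, the drawing and the kind of step, with no number in view. It reasoned that turning C2-N3 would break the overlap of the nitrogen lone pair with the carbonyl, with nothing around the molecule in the gas phase to soften the loss. It judged that crowding around N3 and C7 was already considerable at the start and would ease partly on twisting, taking something off the barrier of a simple dimethyl amide. It pictured N3 puckering at the transition state and the axis stretching toward a single-bond length. It saw the acid on C9 donating a hydrogen bond to O8 at the start, a contact lost on the way up that would add a little to the barrier, while the amine on C7 counted for little. It placed the end somewhat above the start, with C9 pressed against C7 but the acid perhaps finding the amine as a new partner.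

The calculation then gave its answer. The measure is gas-phase electronic energy, from the starting minimum. The path crosses a saddle point 18.0 kcal/mol above the start, paired with 12.0 kcal/mol for the reverse step. The path was followed from one initial conformer. For the barrier the guess, 18.0 kcal/mol, equals what was computed. Counted from the start, the final form is 6.0 kcal/mol higher. For the end minus the start the forecast stood at 2.0 kcal/mol, 4.0 kcal/mol too low. OrbMol v2 approximates ωB97M-V/def2-TZVPD.

Now for the atoms around the axis. C9 and C6 trade places: C9 is on the side of O8 at the outset, C6 at the finish. At the outset the torsion O8-C2-N3-C6 is about -175°, at the top 59°, at the finish about -5°, and at the outset the torsion O8-C2-N3-C9 is about -10°, at the top -72°, at the finish about 160°. At the top C9 and C6 straddle the carbonyl plane and lean toward O8. C2-N3 runs from 1.36 Å at the outset to 1.44 Å at the top and to 1.37 Å at the finish. For the axis at the transition state the guess, 1.44 Å, equals what was computed. The angle sum at N3 reads about 340° at the top, against 358° at the outset and 358° at the finish. The group joined through C7-C2 turns as well: at the top the dihedral angle C5-C7-C2-O8 comes to 122°; it is about 85° at the outset and about -95° at the finish. The group joined through N3-C9 turns as well: the torsion C2-N3-C9-C1 reads 71° at the top, against about 130° at the outset and about 120° at the finish. Out on the sugar and its base, one new contact appears. The contact H4···O10 runs from 3.1 Å at the outset to 2.1 Å at the top and to 2.1 Å at the finish. Just one of the two paths over the top was computed.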